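Look at the groups on the reacting atoms in `CC[C:3](C)=[N+:8]=[N-:1].C[Se][CH:2]=[CH2:5]>>CC[C@@:3]1(C)[N:8]=[N:1][CH2:5][C@@H:2]1[Se]C`. As drawn, from left to right, this step is a 1,3-dipolar cycloaddition of a diazo compound to an alkene. What is the left-hand molecule? It is the diazo compound `CC[C:3](C)=[N+:8]=[N-:1]`: C3 carries a methyl group and an ethyl group and has a double bond to N8, and N8 has a double bond to the end nitrogen, N1. This chain holds formal charges, plus on N8 and minus on N1. And its partner? That is methyl vinyl selenide, `[CH2:5]=[CH:2][Se]C`, where C2 bears one hydrogen and a methylselanyl group, attached through selenium, and C5 is a methylene end, joined to C2 by a double bond. What do you find on the right? You find one molecule, `CC[C@@:3]1(C)[N:8]=[N:1][CH2:5][C@@H:2]1[Se]C`, with a five-membered ring of C3, N8, N1, C5 and C2, and with no formal charges. Which bonds are new? C3-C2 forms and N1-C5 forms, both between the two partners. What is gone? No atom loses a neighbour, yet C3-N8 drops to a single bond and C2-C5 drops to a single bond. C3 and C2, neighbours in the ring, are each drawn as a stereocentre. A reaction energy is the difference between the separate, relaxed molecules of the two sides; the energies are electronic, in the gas phase; the two levels differ in how the energy is computed, not in the structures: the geometries are those of B3LYP-D3(BJ)/def2-SVP. At B3LYP/def2-SVP this step's reaction energy is -25.1 kcal/mol; at B3LYP-D3(BJ)/def2-SVP it is -34.2 kcal/mol: a shift of -9.1 kcal/mol. In this class, with 719 steps counted, the shift has its median at -7.8 kcal/mol; -9.7 kcal/mol to -6.3 kcal/mol holds eight of ten; this step, one of those counted, lies inside that span. As to a further step of the class, take 7.8 kcal/mol off its reaction energy at B3LYP/def2-SVP to estimate the one at B3LYP-D3(BJ)/def2-SVP, usually to within 1.9 kcal/mol, that span's farthest reach from its median; that margin is on the change of level alone. On this step: -25.1 kcal/mol less 7.8 kcal/mol gives -32.9 kcal/mol; the calculation at B3LYP-D3(BJ)/def2-SVP has -34.2 kcal/mol; the two values lie 1.3 kcal/mol apart, inside the margin.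

How often such an estimate holds was counted on some computed cases of the class; for further cases it may hold less often.

This step's reaction energy is better taken from ωB97M-V/def2-TZVP, which on the same geometries gives -41.3 kcal/mol.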